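Nothing is granted until a number is brought. Begin at the reactant end, where two separate molecules lie side by side: `CC(=O)[CH:7]=[N+:9]=[N-:2]` and `CS[CH:1]=[CH2:5]`. In the one, C7 carries the acetyl group and is joined to N9, which is joined to the terminal N2; N9 bears the formal positive charge and N2 the negative one. In the other, C1 carries the methylthio group and is doubly bonded to the methylene end C5.

The product is `CS[C@H:1]1[C@H:7](C(C)=O)[N:9]=[N:2][CH2:5]1`. Reading it against the reactants tells what has to happen. C7-C1 forms. N2-C5 forms. The ring that closes holds five atoms: C1, C7, N9, N2 and C5. C7-N9 drops to a single bond, and C1-C5 drops to a single bond as well. The formal charges on the two nitrogen atoms are gone in the product.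

The drawings say what changes; they are silent on how. Three things have to be known. Do the two new bonds change together or one after the other? Where on the path does the transition state lie? How high is the barrier?

Two conventions have to be fixed, or the numbers mean nothing. For the energies, the level is B3LYP-D3(BJ)/def2-SVP in the gas phase and the energies are given in electronic energy, unless something else is named; a barrier is counted from the complex of the two partners. For the bonds, by bond order is meant the Wiberg bond order in the IAO basis.

Now the walk along the path. What has to be known at its start is the distance between C7 and C1, the distance between N2 and C5, and the energy that goes with them. The calculation gives that at 3% of the stretch of the path in which the bonds change the electronic energy at B3LYP-D3(BJ)/def2-SVP in the gas phase is 13.9 kcal/mol above the complex of the two partners, with C7-C1 at 2.67 Å (bond order 0.05), N2-C5 at 2.56 Å (0.06).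

The next thing to ask for is the top of the profile and its place on the path. According to the calculation, the transition state comes at 46% of the stretch of the path in which the bonds change. How do the two contacts stand at that very place? The calculation finds that at 46% of the stretch of the path in which the bonds change the electronic energy at B3LYP-D3(BJ)/def2-SVP in the gas phase is 25.9 kcal/mol above the complex of the two partners, with C7-C1 at 2.20 Å (bond order 0.37), N2-C5 at 2.12 Å (0.40).

The height is worth a second opinion. The path itself has a barrier of 25.9 kcal/mol in electronic energy above the complex of the two partners at B3LYP-D3(BJ)/def2-SVP in the gas phase. On the same geometries, the second calculation gives a barrier of 26.7 kcal/mol in electronic energy above the complex of the two partners at ωB97M-V/def2-TZVP//B3LYP-D3(BJ)/def2-SVP in the gas phase.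

Beyond the top, the thing to look at is the ring: what are the lengths and bond orders of the two new bonds at the product end, and where does the energy stand relative to the starting complex? The calculation gives that at 98% of the stretch of the path in which the bonds change the electronic energy at B3LYP-D3(BJ)/def2-SVP in the gas phase is -7.1 kcal/mol above the complex of the two partners, with C7-C1 at 1.62 Å (bond order 0.93), N2-C5 at 1.58 Å (0.94).

One question is still open, that of the sequence of the two bonds, and it needs the whole path instead of single points. The calculation finds that along the path N2-C5 and C7-C1 change together.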